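Which bonds have to change in `C[C:2](=[O:9])[C:4](c1ncco1)=[C:8]=[O:3].C[C:5](C(F)(F)F)=[O:6]>>C[C:2]1=[C:4](c2ncco2)[C:8](=[O:3])[O:6][C@@:5](C)(C(F)(F)F)[O:9]1`?

Two bonds have to be made, O9-C5 and C8-O6, and no bond has to break outright. The step drawn here, read from left to right, is a [4+2] cycloaddition of an alpha-oxoketene with a carbonyl compound to a 1,3-dioxin-4-one. On the left stand two molecules. The alpha-oxoketene holds its ketene unit in C4, C8 and O3 and its ketone in C2 and O9. A methyl group stands on C2. An oxazole ring is attached to C4 through the ring carbon between its nitrogen and its oxygen. The other molecule is trifluoroacetone, with C5 as its carbonyl carbon and O6 as its carbonyl oxygen. A methyl group and a trifluoromethyl group stand on C5. The new bond O9-C5 joins the ketone oxygen of the alpha-oxoketene to the carbonyl carbon of trifluoroacetone. The new bond C8-O6 joins the central ketene carbon to the carbonyl oxygen of trifluoroacetone. On the right stands one molecule, with a six-membered ring. In that ring O9-C2 drops to a single bond, C5-O6 drops to a single bond and C4-C8 drops to a single bond. C2-C4 rises to a double bond. C5 is drawn as a stereocentre in the product, with one configuration given, and the drawing of trifluoroacetone has no stereocentre.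

In this class two molecules become one; a single level serves throughout, B3LYP-D3(BJ)/def2-SVP in the gas phase, for geometries and harmonic frequencies too; the two reaction energies told here are taken between the separate, relaxed molecules of the two sides, as the product side's energy less the reactant side's. For this step the calculation gives a reaction energy of -32.8 kcal/mol in electronic energy and of -28.7 kcal/mol with zero-point energy: its correction is +4.1 kcal/mol. Every vibration keeps some energy even at absolute zero, its zero-point energy; where two molecules join, part of their translation and rotation turns into new vibrations, which add to the product side's zero-point energy. Across all classes, over 22,029 computed steps in which two molecules become one (none larger than 28 non-hydrogen atoms), around a median of +4.5 kcal/mol, four in five of the corrections lie from +3.4 kcal/mol to +5.6 kcal/mol; without a class to go by, the estimate is the electronic reaction energy plus 4.5 kcal/mol, give or take 1.1 kcal/mol. That margin comes from the classes counted, most of them cycloadditions, and holds less often outside them. For the 473 steps counted in this class alone the correction has a median of +5.1 kcal/mol and spans +4.4 kcal/mol to +6.4 kcal/mol in four cases of five; the step told here stands under that range. On a further step of the class the estimate of the reaction energy with zero-point energy is its electronic reaction energy plus 5.1 kcal/mol, give or take 1.3 kcal/mol (how far that range reaches from its median); neither margin says how accurate a reaction energy is at this level: each measures the spread of the correction. Worked on this step, the rule by the count of molecules gives -28.3 kcal/mol; computed: -28.7 kcal/mol; 0.4 kcal/mol apart, inside the count's margin of 1.1 kcal/mol. With the class known, -32.8 kcal/mol plus 5.1 kcal/mol comes to -27.7 kcal/mol, which leaves 1.0 kcal/mol to the computed -28.7 kcal/mol, inside the class's margin of 1.3 kcal/mol; on this step the rule by the count of molecules is the closer of the two; since the class's margin is the longer side of the class's range, a step beyond the end nearer the median can still lie inside that margin.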